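What the forecaster had in front of it was the drawn reaction, the bonds that change, the level, the medium and the question; the numbers of the calculation stayed hidden from it. The step in question is `CC(=O)N/[CH:5]=[CH:3]/[CH:6]=[CH:7]/CCC[CH:2]=[CH2:1]>>CC(=O)N[C@@H:5]1[CH2:1][C@H:2]2CCC[C@@H:7]2[CH:6]=[CH:3]1`. As drawn, from left to right, this step is an intramolecular Diels-Alder reaction.

The drawing can be read directly. C5 carries the acetamido group, and the diene runs through C5, C3, C6 and C7. The terminal alkene consists of C2 and C1, and three methylene groups link C7 to C2. C5-C1 and C7-C2 form in this step, C6-C3 gains double-bond character, and the double bonds C3-C5, C7-C6 and C2-C1 become single bonds. The product holds a five-membered carbocycle fused to a six-membered ring. The ring fusion on this path is trans.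

The forecaster reasoned that the acetamido group would act as a strong donor and raise the occupied frontier orbital of the diene. It expected the largest coefficient of that orbital at the remote terminus C7. The forecaster thought that the tether should also hold C7 and C2 close. It expected C7-C2 to be the shorter forming bond at the transition state, with C5-C1 the longer. The forecaster judged that the alkene, with no acceptor on it, should keep the difference between the two moderate. It reasoned that both forming bonds would remain long and that the diene would be only partly rehybridized. It concluded that the transition state would be central. For the barrier, the forecaster reasoned that the donor should ease the climb relative to a plain diene. It expected the trans fusion with its short tether to add to the climb at the saddle point. It assumed that a count from the lowest reactant conformer should include the extended conjugation of that conformer.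

The calculation supplies the saddle point itself. Its optimised structure has C7-C2 measuring 2.15 Å at the transition state. The forecast of 2.15 Å for C7-C2 is exactly the calculated value and counts as a hit. For the other new bond, the same structure has C5-C1 measuring 2.25 Å. The forecast of 2.35 Å for C5-C1 is 0.10 Å longer than the calculated value and counts as a hit. C7-C2 at the transition state, 2.15 Å, is shorter than C5-C1, 2.25 Å. For comparison, the finished bonds are C7-C2 measuring 1.53 Å at the product end of the path and C5-C1 measuring 1.55 Å.

Distances can be set beside electron sharing. By bond order is meant the Wiberg bond order in the IAO basis, by charge the IAO charge, at B3LYP-D3(BJ)/def2-SVP. On that measure the saddle point carries a bond order of 0.39 for C7-C2 at the transition state and a bond order of 0.36 for C5-C1. The four-carbon chain shows a bond order of 1.41 for C3-C5, a bond order of 1.42 for C6-C3 and a bond order of 1.43 for C7-C6. The alkene bond shows a bond order of 1.48 for C2-C1. C7-C2 has made 40% of its change in bond order, and C5-C1 has made 37% of its change in bond order. The two forming bonds have made 38% of their change in bond order on average. C7-C2 and C5-C1 are about equally far along at the transition state. Turning to where the saddle point lies on the path, the blind forecast that the transition state would be central does not hold: the transition state is early. The path has a single stage.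

The energies come at the end of this account. Unless something else is named, barriers are counted from the reactant at its lowest located minimum and given in electronic energy, in the gas phase, at ωB97M-V/def2-TZVP//B3LYP-D3(BJ)/def2-SVP. Across the whole step the calculation has a reaction energy that comes to -32.6 kcal/mol between the reactant and the product, each at its lowest located minimum, in electronic energy at ωB97M-V/def2-TZVP//B3LYP-D3(BJ)/def2-SVP in the gas phase. The climb to the saddle point comes out as a barrier of 27.3 kcal/mol above the reactant at its lowest located minimum, in electronic energy at ωB97M-V/def2-TZVP//B3LYP-D3(BJ)/def2-SVP in the gas phase. The blind forecast of 28.0 kcal/mol for the barrier in electronic energy above the reactant at its lowest located minimum at ωB97M-V/def2-TZVP//B3LYP-D3(BJ)/def2-SVP in the gas phase lies 0.7 kcal/mol over the calculated value and counts as a hit.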